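Both reactions start from a three-membered ring of one carbon and two nitrogen atoms, and both end the same way: the ring carbon is left with two bonds and molecular nitrogen departs. The trifluoromethoxy member, as drawn, runs `C[O:2][C@@:1]1(COC(F)(F)F)[N:6]=[N:5]1>>C[O:2][C:1]COC(F)(F)F.[N:6]#[N:5]`. C1 carries a methoxy group through O2 and a methylene arm, and these stay in place in both reactions. The bonds C1-N6 and C1-N5 both break, while N5 and N6 stay joined and leave as `N#N`.

The one change lies on the methylene carbon, which bears a trifluoromethoxy group in `C[O:2][C:1]1(COC(F)(F)F)[N:6]=[N:5]1` and a trimethylsiloxy group in `C[O:2][C:1]1(CO[Si](C)(C)C)[N:6]=[N:5]1`. The varied group stands on no atom that loses a bond: the methylene carbon lies between it and C1. Does a group at that distance reach the barrier at all? And do the two ring bonds at C1, alike as drawn, answer the change in the same way?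

Energies come in here, and barriers are counted from the minimum at the reactant end of the path; unless something else is named they are given in electronic energy, in the gas phase, at ωB97M-V/def2-TZVP//B3LYP-D3(BJ)/def2-SVP. In the calculation, from the trifluoromethoxy member to the trimethylsiloxy member the barrier in electronic energy above the minimum at the reactant end of the path at ωB97M-V/def2-TZVP//B3LYP-D3(BJ)/def2-SVP in the gas phase goes up by 1.4 kcal/mol, from 25.7 kcal/mol to 27.1 kcal/mol.

To follow each bond up to the saddle point, note that by bond order is meant the Wiberg bond order in the IAO basis, at B3LYP-D3(BJ)/def2-SVP. As for the place of that point on the path, the transition state is early in both members. How long is each ring bond there, and how far has it come? Take C1-N6 to begin with. In the optimised structures, C1-N6 at the transition state of the trimethylsiloxy member, 2.02 Å, is longer than that bond at the transition state of the trifluoromethoxy member, 1.72 Å. Its progress can be set beside that distance: the share of its change in bond order that C1-N6 has made at the transition state of the trimethylsiloxy member, 46%, is larger than that at the transition state of the trifluoromethoxy member, 30%.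

Now C1-N5, the other bond that breaks. The computed structures show that C1-N5 at the transition state of the trimethylsiloxy member, 1.73 Å, is shorter than that bond at the transition state of the trifluoromethoxy member, 2.00 Å. For the same bond, the share of its change in bond order that C1-N5 has made at the transition state of the trifluoromethoxy member, 47%, is larger than that at the transition state of the trimethylsiloxy member, 30%. Within each saddle point the two distances can also be read against each other: C1-N6 at the transition state of the trifluoromethoxy member, 1.72 Å, is shorter than C1-N5, 2.00 Å, and C1-N5 at the transition state of the trimethylsiloxy member, 1.73 Å, is shorter than C1-N6, 2.02 Å.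

Both paths end with the ring gone, and at that end of the path the reaction energy in electronic energy between the minima at the two ends of the path at ωB97M-V/def2-TZVP//B3LYP-D3(BJ)/def2-SVP in the gas phase for the trimethylsiloxy member, -2.7 kcal/mol, is higher than that for the trifluoromethoxy member, -4.2 kcal/mol. The calculation also holds a second pair of barriers, a barrier for the trifluoromethoxy member of 24.0 kcal/mol in electronic energy above the minimum at the reactant end of the path at B3LYP-D3(BJ)/def2-SVP in the gas phase and a barrier for the trimethylsiloxy member of 24.9 kcal/mol in electronic energy above the minimum at the reactant end of the path at B3LYP-D3(BJ)/def2-SVP in the gas phase.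

Does the C1-N6 distance at the transition state go along with the barrier in this pair?

In this pair the lower barrier in electronic energy above the minimum at the reactant end of the path at ωB97M-V/def2-TZVP//B3LYP-D3(BJ)/def2-SVP in the gas phase goes with the shorter C1-N6 distance at the transition state.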